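`FC(F)(F)[C:3]#[N+:9][S-:7].FC(F)(F)[C:6]#[CH:5]>>FC(F)(F)[c:3]1[n:9][s:7][cH:5][c:6]1C(F)(F)F`

`C[C:3]#[N+:9][S-:7].FC(F)(F)[C:6]#[CH:5]>>C[c:3]1[n:9][s:7][cH:5][c:6]1C(F)(F)F`

The two reactions shown share their class: either one, taken from left to right as drawn, is a 1,3-dipolar cycloaddition of a nitrile sulfide to an alkyne.

Single change between the two: the group on C3 is a trifluoromethyl group in the trifluoromethyl member and a methyl group in the methyl member. C3 is one of the atoms whose bonds change, and the changed group sits directly on it on both sides of each reaction.

Left-hand side, both members: two molecules. One is the nitrile sulfide, a chain of C3, N9 and S7, with C3-N9 drawn triple, a formal plus charge on N9 and a formal minus charge on the terminal S7. The changed group stands on the carbon end of this chain. The other molecule is the alkyne, with C6-C5 drawn triple, a hydrogen on C5 and a trifluoromethyl group on C6.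

Right-hand side: one molecule with a five-membered ring. The ring runs C3, N9, S7, C5, C6 and back to C3, and the changed group stands on ring atom C3, between N9 and C6. C3-C6 and S7-C5 are the new bonds, one at each end of the chain. C3-N9 and C6-C5 are ring bonds here, no longer triple. The formal charges on N9 and S7 are gone.

Which member has the lower, that is the more negative, reaction energy is said only for differences above 1.0 kcal/mol; a reaction energy is, for both members, the difference between the separate, relaxed molecules of the two sides, left-hand side subtracted from right-hand side; neither kind of energy has structures of its own: structures and harmonic frequencies are those of B3LYP-D3(BJ)/def2-SVP; only the kind of energy changes; level and medium stay B3LYP-D3(BJ)/def2-SVP and the gas phase; in the free energies the temperature is 298.15 K and each molecule is an ideal gas at 1 atm; two molecules end as one in both reactions: translation and rotation are given up for vibration, a loss of entropy that the free energy counts and the electronic energy does not.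

The trifluoromethyl member's reaction energy in electronic energy amounts to -94.3 kcal/mol, the methyl member's to -87.7 kcal/mol: a difference of 6.6 kcal/mol, and the trifluoromethyl member lies lower.

Taken in free energy, the reaction energy is -76.1 kcal/mol in the trifluoromethyl member's case and -71.4 kcal/mol in the methyl member's; the two differ by 4.7 kcal/mol, with the trifluoromethyl member the lower.

The methyl member's reaction energy less the trifluoromethyl member's equals the energy of an exchange on paper, in which the methyl member's reaction runs forwards and the trifluoromethyl member's backwards.

The trifluoromethyl member's reaction energy shifts by +18.2 kcal/mol between electronic energy and free energy; the methyl member's shifts by +16.3 kcal/mol; the difference was +6.6 kcal/mol and becomes +4.7 kcal/mol: a change of 1.9 kcal/mol.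

The count for this class covers 434 pairs built from 325 reactions: signs aside, the median is 17.2 kcal/mol for a reaction energy's shift and 0.4 kcal/mol for a difference's change, and 0.9 kcal/mol bounds the change in eight pairs out of ten; a lower member is named in electronic energy in 229 pairs; in free energy that member stays lower in 205, gives way in none, and the call is too close in 24; this pair was itself counted for the class.

For a pair of the class that was not counted, estimate the difference in free energy by the one in electronic energy; eight times out of ten the two lie within 0.9 kcal/mol; the lower member stays the lower in 205 of 229 pairs that can be ranked; a difference changes by 0.4 kcal/mol in the median, a reaction energy on its own shifts by 17.2 kcal/mol: at least twice as much; the accuracy of the harmonic treatment is not what these counts test.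

Carried over unchanged, this pair's difference would be off by 1.9 kcal/mol, outside the 0.9 kcal/mol allowed; the ranking is the same both times: the trifluoromethyl member lies lower in electronic energy and in free energy.

How often such an estimate holds was counted on some computed cases of the class; for further cases it may hold less often.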